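Look at the reactant, `CN(C)C(=O)[C:5]1([N+:1](=[O:2])[O-:6])CCC[CH2:3]1`, and count its ring: five carbons. One ring carbon bears two groups at once. That carbon is C5: it holds the dimethylamide group and, through N1, the nitro group, whose O6 is drawn with the negative charge and whose N1 is drawn with the positive one. Right beside it in the ring stands C3, a methylene carbon, and one of its hydrogens is H3.

Now read the whole change as drawn: `CN(C)C(=O)[C:5]1([N+:1](=[O:2])[O-:6])CCC[CH2:3]1>>CN(C)C(=O)[C:5]1=[CH:3]CCC1.[N:1](=[O:2])[OH:6]`. As drawn, from left to right, this step is a five-centre loss of nitrous acid from a nitroalkane. What has to change? H3-C3 breaks and H3-O6 forms, so the hydrogen moves from a ring carbon to an oxygen of the nitro group. C5-N1 breaks, so the nitrogen and its two oxygens leave the ring as `O=NO`, and C3-C5 rises to a double bond.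

That much you can read with a pencil. What you cannot read is the height of the saddle point between these two ends. So ask three things. How high is it? From where do you count? And does the figure stay put when the level or the surroundings change?

Settle the terms before any figure: the setting, unless another is named: electronic energy, ωB97M-V/def2-TZVP//B3LYP-D3(BJ)/def2-SVP, the gas phase, with a barrier measured from the reactant at its lowest located minimum. For this step the calculation gives a barrier of 45.8 kcal/mol above the reactant at its lowest located minimum, in electronic energy at ωB97M-V/def2-TZVP//B3LYP-D3(BJ)/def2-SVP in the gas phase.

Where else can you start the count? Take the minimum that the path itself reaches on the reactant side. From that point you get a barrier of 45.8 kcal/mol above the minimum at the reactant end of the path, in electronic energy at ωB97M-V/def2-TZVP//B3LYP-D3(BJ)/def2-SVP in the gas phase.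

Now keep the structures and change the method. Level after level on the same structures (the saddle point and the minima on both sides, from B3LYP-D3(BJ)/def2-SVP), the barrier in electronic energy above the reactant at its lowest located minimum in the gas phase reads 41.7 kcal/mol at B3LYP-D3(BJ)/def2-SVP, 50.8 kcal/mol at M06-2X/6-31G(d), 45.0 kcal/mol at ωB97X-D/def2-TZVP and 45.8 kcal/mol at ωB97M-V/def2-TZVP. How far do the others sit from the level that built the geometries? Take them in turn. With B3LYP-D3(BJ)/def2-SVP as the reference, M06-2X/6-31G(d)//B3LYP-D3(BJ)/def2-SVP gives a barrier, counted from the reactant at its lowest located minimum, that is 9.1 kcal/mol higher, in electronic energy in the gas phase. Next, with B3LYP-D3(BJ)/def2-SVP as the reference, ωB97X-D/def2-TZVP//B3LYP-D3(BJ)/def2-SVP gives a barrier, counted from the reactant at its lowest located minimum, that is 3.3 kcal/mol higher, in electronic energy in the gas phase.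

Last, put a continuum around the molecule. How far does the barrier move? At B3LYP-D3(BJ)/def2-SVP, in electronic energy, a conductor-like polarizable continuum model of acetonitrile in place of the gas phase moves the barrier, counted from the reactant at its lowest located minimum, by 0.5 kcal/mol: the two values count as about the same. Keep that solvent and change the model: at B3LYP-D3(BJ)/def2-SVP, in electronic energy, the SMD (solvation model based on density) continuum model of acetonitrile in place of the gas phase moves the barrier, counted from the reactant at its lowest located minimum, by 0.2 kcal/mol: the two values count as about the same. Turn to the second solvent, and at B3LYP-D3(BJ)/def2-SVP, in electronic energy, a conductor-like polarizable continuum model of toluene in place of the gas phase moves the barrier, counted from the reactant at its lowest located minimum, by 0.2 kcal/mol: the two values count as about the same. With its other model, at B3LYP-D3(BJ)/def2-SVP, in electronic energy, the SMD (solvation model based on density) continuum model of toluene in place of the gas phase moves the barrier, counted from the reactant at its lowest located minimum, by 0.1 kcal/mol: the two values count as about the same.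

Where does the step lead? The calculation reports a reaction energy that comes to 7.6 kcal/mol between the minima at the two ends of the path, in electronic energy at B3LYP-D3(BJ)/def2-SVP in the gas phase. It also reports a reaction energy that comes to 5.2 kcal/mol between the minima at the two ends of the path, in electronic energy at ωB97M-V/def2-TZVP//B3LYP-D3(BJ)/def2-SVP in the gas phase.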